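`C[N+:8](C)([C@@H:7](CCc1ccco1)[CH3:3])[O-:4]`

Look at the reactant and see what sits where. N8 carries two methyl groups, the oxygen O4 and the carbon C7, with a formal positive charge on N8 and a formal negative charge on O4. C7 holds one hydrogen, the methyl carbon C3 and a two-carbon chain ending on a furan ring. One of the hydrogens on C3 is named H3.

Here is the step as drawn: `C[N+:8](C)([C@@H:7](CCc1ccco1)[CH3:3])[O-:4]>>c1coc(CC[CH:7]=[CH2:3])c1.C[N:8](C)[OH:4]`. As drawn, from left to right, this step is a Cope elimination.

What has to change? The H3-O4 bond forms, the H3-C3 bond breaks, the C7-N8 bond breaks, and C3-C7 rises to a double bond. So how high is the barrier, and which number do you call the barrier? Let us fix the ground rules: here the level is ωB97M-V/def2-TZVP//B3LYP-D3(BJ)/def2-SVP in the gas phase, energies are told in electronic energy and a barrier is measured from the reactant at its lowest located minimum, save where something else is named. For this saddle point the calculation gives a barrier that comes to 26.4 kcal/mol above the reactant at its lowest located minimum, in electronic energy at ωB97M-V/def2-TZVP//B3LYP-D3(BJ)/def2-SVP in the gas phase.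

Now take the kinds of energy in turn. Add the vibrational zero point and you have a barrier that comes to 22.0 kcal/mol above the reactant at its lowest located minimum, in electronic energy with zero-point energy at ωB97M-V/def2-TZVP//B3LYP-D3(BJ)/def2-SVP in the gas phase.

The enthalpy of activation is the enthalpy difference between the transition state and the reactant: the electronic difference plus the zero-point and thermal corrections. On that scale you read a barrier that comes to 22.2 kcal/mol above the reactant at its lowest located minimum, in enthalpy at ωB97M-V/def2-TZVP//B3LYP-D3(BJ)/def2-SVP in the gas phase.

Free energy comes next, and there you find a barrier that comes to 21.3 kcal/mol above the reactant at its lowest located minimum, in free energy (harmonic, 1 atm) at ωB97M-V/def2-TZVP//B3LYP-D3(BJ)/def2-SVP in the gas phase. What does the standard state do? Change it and you have a barrier that comes to 21.3 kcal/mol above the reactant at its lowest located minimum, in free energy (harmonic, 1 M) at ωB97M-V/def2-TZVP//B3LYP-D3(BJ)/def2-SVP in the gas phase. And the low modes? Their treatment gives a barrier that comes to 21.6 kcal/mol above the reactant at its lowest located minimum, in free energy (low modes after Grimme, 1 atm) at ωB97M-V/def2-TZVP//B3LYP-D3(BJ)/def2-SVP in the gas phase. With the other standard state, that becomes a barrier that comes to 21.6 kcal/mol above the reactant at its lowest located minimum, in free energy (low modes after Grimme, 1 M) at ωB97M-V/def2-TZVP//B3LYP-D3(BJ)/def2-SVP in the gas phase.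

What does the turn to free energy do on the geometry's own level? At B3LYP-D3(BJ)/def2-SVP in the gas phase, free energy (harmonic, 1 atm) in place of electronic energy lowers the barrier, counted from the reactant at its lowest located minimum, by 5.1 kcal/mol.

Now keep the geometries and change the method. On the geometries optimised at B3LYP-D3(BJ)/def2-SVP, the saddle point's and those of the minima on both sides, the barrier in electronic energy above the reactant at its lowest located minimum in the gas phase comes to 19.1 kcal/mol at B3LYP-D3(BJ)/def2-SVP, 20.0 kcal/mol at B3LYP-D3(BJ)/def2-TZVP, 27.1 kcal/mol at M06-2X/6-311+G(d,p), 24.9 kcal/mol at ωB97X-D/def2-TZVP and 26.4 kcal/mol at ωB97M-V/def2-TZVP. How far does each method stand from the geometry's own level? Take them one at a time. Going from B3LYP-D3(BJ)/def2-SVP to B3LYP-D3(BJ)/def2-TZVP//B3LYP-D3(BJ)/def2-SVP, in electronic energy in the gas phase, moves the barrier, counted from the reactant at its lowest located minimum, by 0.9 kcal/mol: the two values count as about the same. Next, going from B3LYP-D3(BJ)/def2-SVP to ωB97X-D/def2-TZVP//B3LYP-D3(BJ)/def2-SVP, in electronic energy in the gas phase, raises the barrier, counted from the reactant at its lowest located minimum, by 5.8 kcal/mol. Then, going from B3LYP-D3(BJ)/def2-SVP to M06-2X/6-311+G(d,p)//B3LYP-D3(BJ)/def2-SVP, in electronic energy in the gas phase, raises the barrier, counted from the reactant at its lowest located minimum, by 8.0 kcal/mol.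

Where does the step lead?

The path shows a reaction energy of -0.5 kcal/mol between the minima at the two ends of the path, in electronic energy at B3LYP-D3(BJ)/def2-SVP in the gas phase. The step shows a reaction energy of 2.1 kcal/mol between the minima at the two ends of the path, in electronic energy at ωB97M-V/def2-TZVP//B3LYP-D3(BJ)/def2-SVP in the gas phase.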